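A: Both paths start from the same four-membered ring and open it at the same bond. The Z-alkene path as drawn is `C[C:2]1=[CH:3][C:9](=O)[C@:7]1(C)C1CC1>>C/[C:2]([CH:3]=[C:9]=O)=[C:7](\C)C1CC1`. The E-alkene path as drawn is `C[C:2]1=[CH:3][C:9](=O)[C@@:7]1(C)C1CC1>>C/[C:2]([CH:3]=[C:9]=O)=[C:7](/C)C1CC1`. The two drawings of the reactant are mirror images, but either enantiomer can take either path.

B: What does the ring hold at the start?

A: C7 carries a methyl group and a cyclopropyl group, C2 carries a methyl group, C3 carries a hydrogen, and C9 carries the carbonyl oxygen. C2 and C3 share the ring's double bond.

B: Which bond goes?

A: C9-C7 breaks, in both paths, and the ring becomes an open chain.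

B: How do you follow the bonds that stay?

A: Bond orders are Wiberg bond orders in the IAO basis, at B3LYP-D3(BJ)/def2-SVP. C9-C3 rises to a double bond, C2-C7 rises to a double bond, and C3-C2 drops to a single bond. C9 keeps its oxygen and ends as the central carbon of a ketene. C2 and C7 keep their substituents.

B: If the bonds are the same, where is the fork?

A: At the C2-C7 double bond of the product. The Z-alkene `C/[C:2]([CH:3]=[C:9]=O)=[C:7](\C)C1CC1` has the cyclopropyl group and the chain through C3 on one side of that bond. The E-alkene `C/C(C=C=O)=C(/C)C1CC1` has them on opposite sides. The paths differ in that name alone.

B: Then two questions are open. How far has C9-C7 stretched at each saddle point, and how high does each barrier stand from the common zero?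

A: Start with the distance. The calculation finds a C9-C7 distance of 2.12 Å at the Z-alkene transition state. The other path shows a C9-C7 distance of 2.12 Å at the E-alkene transition state.

B: And the heights?

A: Unless the sentence names something else, read every energy as electronic energy at ωB97M-V/def2-TZVP on geometries from B3LYP-D3(BJ)/def2-SVP in the gas phase and every barrier as measured from the reactant at its lowest located minimum. In the calculation, the barrier in electronic energy above the reactant at its lowest located minimum at ωB97M-V/def2-TZVP//B3LYP-D3(BJ)/def2-SVP in the gas phase on the Z-alkene path, 32.7 kcal/mol, and that on the E-alkene path, 32.1 kcal/mol, are about the same.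

B: What separates the two?

A: The barrier in electronic energy above the reactant at its lowest located minimum at ωB97M-V/def2-TZVP//B3LYP-D3(BJ)/def2-SVP in the gas phase of the E-alkene path and that of the Z-alkene path lie 0.6 kcal/mol apart, which counts as about the same.

B: Do we name one of them?

A: The E-alkene path and the Z-alkene path lie too close to name a winner.

B: Now the transition states themselves. Has the ring opened to the same extent in each, and where does each stand along its path?

A: Set side by side, C9-C7 at the Z-alkene transition state, 2.12 Å, and that bond at the E-alkene transition state, 2.12 Å, are about the same. As for position, the transition state is central in both paths.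

B: What about the other end of each path, the two products?

A: The reaction energy in electronic energy between the reactant and the product, each at its lowest located minimum at ωB97M-V/def2-TZVP//B3LYP-D3(BJ)/def2-SVP in the gas phase on the Z-alkene path, 4.8 kcal/mol, and that on the E-alkene path, 4.1 kcal/mol, are about the same.

B: And the energies from the method that supplied the geometries?

A: For those, the barrier in electronic energy above the reactant at its lowest located minimum at B3LYP-D3(BJ)/def2-SVP in the gas phase on the Z-alkene path, 29.4 kcal/mol, and that on the E-alkene path, 28.7 kcal/mol, are about the same.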